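`CC[C:6](CCC#N)([CH2:5]C)[S@@:2](C)=[O:1]`

Which of H5-O1, H5-C5 and C6-S2 have to be made, and which broken, in `CC[C:6](CCC#N)([CH2:5]C)[S@@:2](C)=[O:1]>>CC/[C:6](CCC#N)=[CH:5]/C.C[S:2][OH:1]`?

The step drawn here, read from left to right, is a sulfoxide syn elimination.

One bond forms and two break: H5-O1 is new on the product side, while H5-C5 and C6-S2 are gone from it. H5 passes from C5 to O1. C5-C6 rises to a double bond, and S2-O1 drops to a single bond.

What does the left side hold at these atoms? The one starting molecule, `CC[C:6]([CH2:5]C)(CCC#N)[S@@:2](C)=[O:1]`, is a sulfoxide and a nitrile. S2 carries a methyl group, O1 and C6, and it is drawn as a stereocentre. C6 has four partners and no hydrogen: S2, C5, an ethyl group and a two-carbon chain that ends in the cyano group. C5 is the methylene carbon of a second ethyl group, and H5 is one of its two hydrogens.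

What stands on the right side? Two separate molecules. The first, `C/[CH:5]=[C:6](/CC)CCC#N`, is an alkene and still a nitrile. Its C6 carries the ethyl group and the cyano-bearing chain, and its C5 carries a methyl group and one hydrogen. The second, `C[S:2][OH:1]`, is methanesulfenic acid: S2 carries the methyl group and O1, and O1 carries the former H5.

Electronic energies in the gas phase are used throughout; one set of geometries, optimised at B3LYP-D3(BJ)/def2-SVP, serves both levels; a reaction energy is the difference between the separate, relaxed molecules of the two sides.

This step's reaction energy is 0.0 kcal/mol at B3LYP/def2-SVP and 10.5 kcal/mol at B3LYP-D3(BJ)/def2-SVP; the shift is +10.5 kcal/mol.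

For this class (121 counted steps), the same change of level shifts the reaction energy by +8.4 kcal/mol in the median, by +6.2 kcal/mol to +11.4 kcal/mol in eight of ten; this step, not one of those counted, lies inside that span.

For a further step in this class, its reaction energy at B3LYP/def2-SVP plus 8.4 kcal/mol stands for the one at B3LYP-D3(BJ)/def2-SVP, with a margin of 3.0 kcal/mol, as far as that span reaches from the median; the margin tells how well the one level can stand in for the other in this class, not how accurate either is.

Applied to this step, the rule turns 0.0 kcal/mol into 8.4 kcal/mol (plus 8.4 kcal/mol), against 10.5 kcal/mol at B3LYP-D3(BJ)/def2-SVP, a gap of 2.1 kcal/mol, inside the margin; taken over unchanged, the value at B3LYP/def2-SVP would lie 10.5 kcal/mol from the one at B3LYP-D3(BJ)/def2-SVP.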